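How high is the barrier of this step? The step reads as follows: `[Rh+2:5]<-1<-2<-3<-4(<-[n:3]5c(ncc(F)c5O)-c5nn(Cc6ccccc6)c([cH:4]5)-c5ccon5)(<-[c]5([c]4([c-]1(C)[c]3(C)[c]25C)C)C)[O:2]C(C(C)(C)C)=[O:6]>>[Rh+2:5]<-1<-2<-3<-45(<-[n:3]6c(O)c(F)cnc6-c6[c:4]5c(n(Cc5ccccc5)n6)-c5nocc5)(<-[c]5(C)[c]4([c]1([c-]2([c]35C)C)C)C)<-[O:2]=C(C(C)(C)C)[OH:6]`

The geometries and energies are those of the neural network potential OrbMol v2. At the start Rh5 bears pentamethylcyclopentadienyl and pivalate. Also on the metal sits N3, a nitrogen of a pyrimidine ring that carries a fluorine and a hydroxyl group. The hydroxyl stands on a carbon next to N3, and the carbon on the other side of N3 bears a pyrazole ring. That pyrazole has a benzyl group on a ring nitrogen and an isoxazole ring on the carbon beside C4, and C4 is the ring carbon that holds H4. The pivalate oxygens are O2, on the metal, and O6.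

The change drawn is a metalation of an aromatic carbon by rhodium, with the proton passed to a bound carboxylate. In the drawing Rh5-C4 and H4-O6 form while C4-H4 breaks. At the end Rh5, N3, C4 and the carbons between them make up a new ring, and the pivalic acid formed stays on the metal through O2.

The drawing leaves several questions open. How near to the metal does C4 already sit? At the start C4 touches Rh5, though the drawing shows no bond. How does that contact develop along the step? Rh5-C4 comes to 2.23 Å at the transition state, against 2.58 Å at the start and 2.04 Å at the end. How far has the hydrogen travelled at the transition state? C4-H4 runs from 1.08 Å at the start to 1.36 Å in the transition structure, and at the saddle point H4-O6 is 1.26 Å, at the end 0.99 Å. Does H4 pass in line between C4 and O6? At the saddle point the angle C4-H4-O6 comes to 174°. What becomes of the hold of the pivalate on the metal? At the start Rh5-O2 is 2.06 Å, at the transition state 2.10 Å, at the end 2.16 Å. What do the angles at the metal do? At the transition state the angle O2-Rh5-C4 comes to 97°, and the angle N3-Rh5-C4 passes from 77° at the saddle to 77° at the end.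

Now for the energies. The system bears a single positive charge, and the counterion was left out. OrbMol v2 aims to copy ωB97M-V/def2-TZVPD, and a small network trained at that level on similar steps corrected its electronic energies. Zero-point energy is left out of the electronic energies, while a hydrogen moves in this step. Barriers count from the starting minimum, in gas-phase electronic energy. The climb to the saddle point gives a barrier of 10.7 kcal/mol. A single initial conformer underlies the barrier. The start is the form with one arm of the carboxylate free, and the cost of reaching it from the chelate is left out. The step ends 1.8 kcal/mol above its start, and the calculation gives 8.9 kcal/mol for the reverse step. This is a single step of the cycle, from a complex treated as already formed.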